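The forecaster could see the drawn structures of this step, the bonds that change, the level and the medium; it could see no number from the calculation.

The step is `COC(C[C:2]#[CH:4])OC.C[BH:7]C>>COC(C[C:2](=[CH2:4])[B:7](C)C)OC`. The step drawn here, read from left to right, is a hydroboration of an alkyne by a free monomeric borane, boron and hydrogen adding to one side over four centres. Partner A is `[CH:4]#[C:2]CC(OC)OC`, which bears C2 and C4, and partner B is `C[BH:7]C`, which bears H7 and B7. C2 is the inner carbon of the triple bond and carries a methylene group that leads on to the carbon with the two methoxy groups, while C4 is the terminal carbon. B7 carries two methyl groups and H7. On the right of the arrow, B7 stands on C2 and the former H7 stands on C4. The C2-B7 and C4-H7 bonds form, the B7-H7 bond breaks, and C2-C4 is drawn double in the product.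

What did the forecaster make of this drawing? The forecaster reasoned that the addition would run as a concerted process through a cyclic transition state. The forecaster expected a low intrinsic barrier because the boron-carbon bond should form ahead of the hydride transfer. It assumed a stabilising first pi complex as well. The forecaster reasoned that the free energy would carry an added penalty for the translational and rotational entropy lost when two molecules come together. The forecaster pictured the carbon-boron bond well along at the transition state and the carbon-hydrogen bond still long. The boron-hydrogen bond should be stretched only modestly. It concluded that the transition state would be early overall. The forecaster inferred a barrier from this and a length for each of C2-B7 and C4-H7.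

How high is the barrier? The level is B3LYP-D3(BJ)/def2-TZVP//B3LYP-D3(BJ)/def2-SVP in the gas phase and the energies are given in free energy (low modes after Grimme, 1 M), unless something else is named; a barrier is counted from the separated molecules. Level by level, the barrier in free energy (low modes after Grimme, 1 M) above the separated molecules in the gas phase, always with the saddle point and the minima on both sides as optimised at B3LYP-D3(BJ)/def2-SVP, comes to 12.5 kcal/mol at B3LYP-D3(BJ)/def2-SVP, 12.8 kcal/mol at B3LYP-D3(BJ)/6-31G(d), 6.3 kcal/mol at PBE0-D3(BJ)/def2-SVP, 13.9 kcal/mol at ωB97M-V/def2-TZVP and 16.6 kcal/mol at B3LYP-D3(BJ)/def2-TZVP. The blind forecast of 13.5 kcal/mol for the barrier in free energy (low modes after Grimme, 1 M) above the separated molecules at B3LYP-D3(BJ)/def2-TZVP//B3LYP-D3(BJ)/def2-SVP in the gas phase lies 3.1 kcal/mol under the calculated value.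

What does the whole step come to? The two sides stand apart by a reaction energy of -32.0 kcal/mol in free energy (low modes after Grimme, 1 M) between the separate, relaxed molecules of the two sides at B3LYP-D3(BJ)/def2-TZVP//B3LYP-D3(BJ)/def2-SVP in the gas phase.

What does it cost to bring the two partners into the shape of the saddle point? The electronic distortion energy of partner A at B3LYP-D3(BJ)/def2-SVP in the gas phase, 6.4 kcal/mol, is smaller than that of partner B, 19.3 kcal/mol. Set against that distortion stands an electronic interaction energy of -25.9 kcal/mol between the two distorted partners at the transition state at B3LYP-D3(BJ)/def2-SVP in the gas phase.

How long are the forming bonds? The saddle point, a structure with a single imaginary frequency of 263i cm-1, has C2-B7 at 1.78 Å at the transition state. The forecast of 2.00 Å for C2-B7 is 0.22 Å longer than the calculated value. On the hydrogen side the structure has C4-H7 at 1.84 Å. The forecast of 1.60 Å for C4-H7 is 0.24 Å shorter than the calculated value. The third bond shows B7-H7 at 1.25 Å, beside B7-H7 at 1.21 Å at the reactant end of the path.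

Which bond carries the motion over the saddle point? Of the stretching of the three forming and breaking bonds in the imaginary mode, C4-H7 makes up 80%.

Which frontier orbitals face each other across the narrower gap? The gap from the HOMO of partner B to the LUMO of partner A at B3LYP-D3(BJ)/def2-SVP, 9.4 eV, is larger than the gap from the HOMO of partner A to the LUMO of partner B at B3LYP-D3(BJ)/def2-SVP, 6.5 eV. By bond order is meant the Wiberg bond order in the IAO basis, by charge the IAO charge, at B3LYP-D3(BJ)/def2-SVP. As for charge, partner A has given up 0.24 e of charge at the transition state, and partner B has taken up 0.24 e of charge at the transition state.

How far has each bond come at the saddle point? The bond order of C4-H7 at the transition state, 0.13, is smaller than that of C2-B7, 0.53. The bond between the two alkyne carbons shows a C2-C4 bond order of 2.28 at the transition state. Bond by bond, C2-B7 has covered 49% of the way to its product bond order, and C4-H7 has covered 13% of the way to its product bond order. For the bond that breaks, B7-H7 has covered 21% of the way to its product bond order. The step as a whole has a synchronicity of 0.62 at the transition state. On average the three forming and breaking bonds stand at 28% of their change in bond order at the transition state. The blind forecast that the transition state would be early holds: this is an early transition state.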